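Groups first, reading `C1COC([C@H:4]2[CH:9]=[N:5][CH2:6]2)O1>>C1COC(/[CH:4]=[CH:9]\[N:5]=[CH2:6])O1` from left to right. C4 carries one hydrogen and one dioxolane ring, attached through the acetal carbon of that ring, the carbon that stands between its two oxygens. C9 carries one hydrogen and nothing else, C6 carries two hydrogens, and N5 carries no hydrogen at all. So the one substituent on the reacting atoms is the dioxolane, it stands on C4, and each of its two oxygens lies two bonds away from C4. C4 is also a stereocentre as drawn. The reactant holds a four-membered ring of three carbons and one nitrogen, with one carbon-nitrogen double bond in it. Its second ring, the dioxolane, is five-membered, with two oxygens and three carbons. Walking round the nitrogen ring, the atoms go C4, C9, N5, C6 and back to C4. The step drawn here, read from left to right, is a four-electron ring opening of a 1-azetine.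

Now the bonds. C4-C6 breaks, and it is the one connection between atoms that goes; no new connection between atoms appears. C4-C9 rises to a double bond. N5-C6 rises to a double bond. C9-N5 drops to a single bond. So the double bond of the reactant is gone from between C9 and N5, and a double bond now stands on either side of that position. The product is an open chain: the dioxolane ring on C4, then C4 double-bonded to C9, C9 singly bonded to N5, and N5 double-bonded to C6, which is now a methylene end. The chain holds the same atoms as the reactant, in the same sequence. The dioxolane ring is untouched: none of its bonds stands among those that change, and it stays on C4 from reactant to product. C4 is a stereocentre in the reactant and a doubly bonded carbon in the product, with one hydrogen in each. The new double bond C4-C9 is drawn with the dioxolane ring and N5 on the same side. C6 has two hydrogens on both sides of the arrow, and C9 has one on both sides, so no hydrogen moves.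

Counted from the minimum at the reactant end of the path, the energies are electronic, at B3LYP-D3(BJ)/def2-SVP in the gas phase; how far a bond has come is measured by the share made of its change in Wiberg bond order from end to end of the path. This step's barrier is 35.0 kcal/mol and its reaction energy -5.8 kcal/mol. The saddle point in numbers: C4-C6 2.13 Å (bond order 0.56). The 284 steps of its class, computed alike, have a median of 46% for how far the breaking bond has come at the saddle point, and eight of ten lie between 44% and 50%; here it is 46%: this step lies inside that span. Of these steps the half with a reaction energy of -6.2 kcal/mol or under has its saddle points at a median of 45%, the other half at 47%: in this class the bonds have come less far at the saddle points of the more downhill steps; this step is of the less downhill half. The 87 classes computed alike, cut in three by their median reaction energies: in the most downhill third (-107.9 kcal/mol to -31.5 kcal/mol) the classes' saddle points lie at a median of 27%, in the middle third at 39%, in the third at the uphill end (-9.5 kcal/mol to +39.7 kcal/mol) at 51%; this step's class, at -6.2 kcal/mol, is of the last third; for related steps textbooks know this direction, the more downhill the earlier the saddle point, as the Hammond postulate. On a next step of this step's class allow for 4 points to either side of the class's median: eight of ten or more of its steps lie within that; less far the more downhill that next step is.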